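Notes to self, the bonds at stake in this step: `COC[C@@H:1]1[C:6](=O)[CH:7]=[C:3]1c1ccccc1>>COC/[CH:1]=[C:3](\c1ccccc1)[CH:7]=[C:6]=O`. C6-C1 breaks. C3-C1 rises to a double bond, C6-C7 rises to a double bond, and C7-C3 drops to a single bond. No bond forms between atoms that start apart. C1 carries the methoxymethyl group, C3 the phenyl ring, and C6 the carbonyl oxygen. The reactant has a four-membered carbon ring, and that ring is gone in the product.

As drawn, from left to right, this step is an electrocyclic ring opening of a cyclobutenone to a vinylketene.

Two things are open. How high is the saddle point on the way across? And what do I mean when I write "the barrier": which kind of energy, quoted for one and the same saddle point?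

Convention for these notes: the level is ωB97M-V/def2-TZVP//B3LYP-D3(BJ)/def2-SVP in the gas phase and the energies are given in electronic energy, unless something else is named; a barrier is counted from the reactant at its lowest located minimum. For the ring opening itself, the calculation finds a barrier in electronic energy above the reactant at its lowest located minimum at ωB97M-V/def2-TZVP//B3LYP-D3(BJ)/def2-SVP in the gas phase that comes to 30.4 kcal/mol.

Now the kinds of energy, one at a time, starting from that bare number. With zero-point energy included, the saddle point has a barrier in electronic energy with zero-point energy above the reactant at its lowest located minimum at ωB97M-V/def2-TZVP//B3LYP-D3(BJ)/def2-SVP in the gas phase that comes to 28.7 kcal/mol. As a cross-check, going from electronic energy to electronic energy with zero-point energy at B3LYP-D3(BJ)/def2-SVP in the gas phase lowers the barrier, counted from the reactant at its lowest located minimum, by 1.7 kcal/mol. Enthalpy comes next, with a barrier in enthalpy above the reactant at its lowest located minimum at ωB97M-V/def2-TZVP//B3LYP-D3(BJ)/def2-SVP in the gas phase that comes to 28.7 kcal/mol. For the same correction, going from electronic energy to enthalpy at B3LYP-D3(BJ)/def2-SVP in the gas phase lowers the barrier, counted from the reactant at its lowest located minimum, by 1.7 kcal/mol.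

Free energy is the next stop, and here the step has a barrier in free energy (harmonic, 1 atm) above the reactant at its lowest located minimum at ωB97M-V/def2-TZVP//B3LYP-D3(BJ)/def2-SVP in the gas phase that comes to 28.8 kcal/mol. The matching cross-check: going from electronic energy to free energy (harmonic, 1 atm) at B3LYP-D3(BJ)/def2-SVP in the gas phase lowers the barrier, counted from the reactant at its lowest located minimum, by 1.7 kcal/mol.

Then the low modes. Grimme's treatment places each vibration's entropy between that of a harmonic oscillator and that of a free rotor, the softer the vibration the closer to the rotor, while zero-point energy and enthalpy stay harmonic. Treated this way, the step has a barrier in free energy (low modes after Grimme, 1 atm) above the reactant at its lowest located minimum at ωB97M-V/def2-TZVP//B3LYP-D3(BJ)/def2-SVP in the gas phase that comes to 28.8 kcal/mol. Its cross-check: going from electronic energy to free energy (low modes after Grimme, 1 atm) at B3LYP-D3(BJ)/def2-SVP in the gas phase lowers the barrier, counted from the reactant at its lowest located minimum, by 1.6 kcal/mol.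

Last variable, the standard state. The harmonic treatment at the molar standard state gives a barrier in free energy (harmonic, 1 M) above the reactant at its lowest located minimum at ωB97M-V/def2-TZVP//B3LYP-D3(BJ)/def2-SVP in the gas phase that comes to 28.8 kcal/mol. Grimme's treatment at the molar standard state gives a barrier in free energy (low modes after Grimme, 1 M) above the reactant at its lowest located minimum at ωB97M-V/def2-TZVP//B3LYP-D3(BJ)/def2-SVP in the gas phase that comes to 28.8 kcal/mol.

Where does the step lead? The opening ends with a reaction energy in electronic energy between the minima at the two ends of the path at B3LYP-D3(BJ)/def2-SVP in the gas phase that comes to 3.2 kcal/mol. It also shows a reaction energy in electronic energy between the minima at the two ends of the path at ωB97M-V/def2-TZVP//B3LYP-D3(BJ)/def2-SVP in the gas phase that comes to 2.9 kcal/mol.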